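Student: In the fragmentation of `[H]/N=C(/N)CC(C)(N)N`, which bonds go when, and how high is the hill?

Let us start with what the drawing shows. Here is the labelled reaction: `[H]/N=[C:5](/N)[CH2:3][C:1](C)(N)[NH2:8]>>C[C:1](N)=[CH2:3].N=[C:5](N)[NH2:8]`. C1 carries a methyl group, an amino group that stays on it, and the amino nitrogen N8. C3 is a methylene carbon that links C1 to C5. C5 bears an imino nitrogen and an amino nitrogen. The products are `[CH2:3]=[C:1](C)N` and `N=[C:5](N)[NH2:8]`. To get there, C5-N8 forms, C3-C5 breaks and C1-N8 breaks, while C1-C3 rises to a double bond. The reacting atoms N8, C1, C3 and C5 close a ring of four atoms at the transition state.

Somebody who saw only these structures made a forecast. The forecaster reasoned that C5 would draw the lone pair of N8 toward itself. It reasoned that the remaining amino group on C1 would support the positive charge left when N8 departs. From this the forecaster concluded that C5-N8 should change before C1-N8. It pictured a single transition state with two stages along the path, that is, an attack that would be followed by a fragmentation. The forecaster thought the four-membered arrangement and the plain carbon-carbon single bond should make the climb costly, and it expected the groups on C1 and C5 to soften that cost. The transition state was expected to be central.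

Now walk along the computed path. Two conventions are needed at the outset: what follows is electronic energy at B3LYP-D3(BJ)/def2-SVP in the gas phase wherever nothing else is named, with each barrier counted from the minimum at the reactant end of the path, and the bond orders are of Wiberg's kind, in the IAO basis.

Look at the two bonds to N8 on the way up, and at C3-C5 beside them: 26% into the stretch of the path in which the bonds change, the electronic energy at B3LYP-D3(BJ)/def2-SVP in the gas phase stands at 52.7 kcal/mol above the minimum at the reactant end of the path; C5-N8 is 1.82 Å long (bond order 0.42), C3-C5 is 1.56 Å long (0.93), C1-N8 is 1.82 Å long (0.68).

Where is the top of the hill? The transition state comes at 43% of the stretch of the path in which the bonds change. On its location: the blind forecast that the transition state would be central holds: judged by how far the bond changes have come, the transition state is central.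

What does the top cost? The path itself shows a barrier in electronic energy above the minimum at the reactant end of the path at B3LYP-D3(BJ)/def2-SVP in the gas phase that comes to 62.6 kcal/mol. A single-point energy on the same geometries yields a barrier in electronic energy above the minimum at the reactant end of the path at ωB97M-V/def2-TZVP//B3LYP-D3(BJ)/def2-SVP in the gas phase that comes to 66.2 kcal/mol. As for the height, the blind forecast of 38.0 kcal/mol for the barrier in electronic energy above the minimum at the reactant end of the path at B3LYP-D3(BJ)/def2-SVP in the gas phase lies 24.6 kcal/mol under the calculated value.

Beyond the top, the bond to watch is the carbon-carbon bond of the chain, along with what remains between C1 and N8: 74% into the stretch of the path in which the bonds change, the electronic energy at B3LYP-D3(BJ)/def2-SVP in the gas phase stands at 51.1 kcal/mol above the minimum at the reactant end of the path; C5-N8 is 1.47 Å long (bond order 0.95), C3-C5 is 1.96 Å long (0.39), C1-N8 is 2.54 Å long (0.03).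

That leaves the question of sequence. For the two bonds to N8, the blind forecast that C5-N8 would change before C1-N8 along the path does not hold: along the path C5-N8 and C1-N8 change together. For the carbon-carbon bond, along the path C5-N8 changes before C3-C5, and along the path C3-C5 lags behind C1-N8. And regarding the staging of the whole path, the blind forecast that the path would run in two stages does not hold: along the path the bonds change in one stage.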